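The question: for the step `CC(C)/[CH:7]=[S+:6]/[O-:5].C/[CH:8]=[CH:4]\c1ccoc1>>CC(C)[C@@H:7]1[S:6][O:5][C@H:8](C)[C@@H:4]1c1ccoc1`, how high is the barrier, how long are the two forming bonds at the transition state, and how far along is that transition state?

The forecaster could see the structures and the bonds that change, and it could see no number of the calculation. As drawn, from left to right, this step is a 1,3-dipolar cycloaddition of a sulfine (a thiocarbonyl oxide) to an alkene. Partner A is `CC(C)/[CH:7]=[S+:6]/[O-:5]`, which bears O5, S6 and C7, and partner B is `C/[CH:8]=[CH:4]\c1ccoc1`, which bears C4 and C8.

The drawing settles the connections. In partner A, C7 bears the isopropyl group and one hydrogen and is double-bonded to S6. S6 carries a formal positive charge, and the O5 attached to it carries a formal negative charge. In partner B, a double bond joins C4 and C8, with the furyl group on C4 and the methyl group on C8. Two bonds form, C7-C4 and O5-C8. They close a ring of five atoms, in which C7 is bonded to S6, S6 to O5, O5 to C8, C8 to C4 and C4 back to C7. C7-S6 drops to a single bond, and C4-C8 drops to a single bond. The formal charges are gone on the product side, and the isopropyl, methyl and furyl groups appear there unchanged.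

The forecaster reasoned that the furyl group would spread charge into its ring. It reasoned that C4 should therefore be the alkene end that begins bonding most readily, which is probably mistaken, since spreading charge from C4 favours bonding at the far carbon, C8. The forecaster expected C7 to carry much of the frontier density of partner A. The forecaster thought that O5 would be the poorer donor end of partner A, probably wrongly, since the oxygen is usually taken as the nucleophilic end of a sulfine. It judged C8 to be the less stabilised alkene carbon. The forecaster expected the carbon-carbon bond to run ahead of the carbon-oxygen bond. On those counts O5-C8 should be the longer of the two forming bonds at the transition state. The forecaster reasoned that the isopropyl group on C7 and the methyl and furyl groups on the alkene would push the barrier up. The forecaster pictured a transition state that would be central, with the reacting carbons partly pyramidalized.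

Now the answer from the calculation. The saddle point has a single imaginary frequency of 439i cm-1, and the path runs in one stage.

The lengths of the forming bonds come first. The optimised structure has C7-C4 measuring 2.27 Å at the transition state. The forecast of 2.22 Å for C7-C4 came out 0.05 Å too short, which counts as a hit. On the oxygen side it has O5-C8 measuring 2.07 Å. The forecast of 2.35 Å for O5-C8 came out 0.28 Å too long. The ring closes with C7-C4 measuring 1.55 Å at the product end of the path and O5-C8 measuring 1.43 Å.

How far along is the transition state? The charges are IAO charges and the bond orders are of Wiberg's kind, in the IAO basis, at B3LYP-D3(BJ)/def2-SVP. The forming bonds show C7-C4 with a bond order of 0.37 at the transition state and O5-C8 with a bond order of 0.36. Among the bonds already present in the partners, the structure shows C7-S6 with a bond order of 1.31, C4-C8 with a bond order of 1.41 and S6-O5 with a bond order of 1.11. C7-C4 stands at 37% of its change in bond order, and O5-C8 stands at 38% of its change in bond order. At the transition state, O5-C8 and C7-C4 are about equally far along, with a synchronicity of 0.99 at the transition state. The blind forecast that the transition state would be central does not hold: the transition state is early.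

Which way does charge move between the partners? The orbital energies set the HOMO of partner B at -5.9 eV at B3LYP-D3(BJ)/def2-SVP across from the LUMO of partner A at -1.9 eV at B3LYP-D3(BJ)/def2-SVP. The gap from the HOMO of partner B to the LUMO of partner A at B3LYP-D3(BJ)/def2-SVP, 4.0 eV, is smaller than the gap from the HOMO of partner A to the LUMO of partner B at B3LYP-D3(BJ)/def2-SVP, 6.1 eV. Partner B has given up 0.08 e of charge at the transition state, and partner A has taken up 0.08 e of charge at the transition state.

That leaves the energies. Here, the level is ωB97M-V/def2-TZVP//B3LYP-D3(BJ)/def2-SVP in the gas phase and the energies are given in electronic energy, unless something else is named; a barrier is counted from the separated molecules. Each partner must first change its shape, and the electronic distortion energy of partner B at B3LYP-D3(BJ)/def2-SVP in the gas phase, 9.2 kcal/mol, is smaller than that of partner A, 14.6 kcal/mol. Against that cost stands an electronic interaction energy of -17.1 kcal/mol between the two distorted partners at the transition state at B3LYP-D3(BJ)/def2-SVP in the gas phase. The 14.6 kcal/mol of electronic energy to distort partner A, the 9.2 kcal/mol of electronic energy to distort partner B and the electronic interaction energy of -17.1 kcal/mol between them add up to the barrier of 6.7 kcal/mol in electronic energy above the separated molecules at B3LYP-D3(BJ)/def2-SVP in the gas phase. The step as a whole comes out with a -37.8 kcal/mol reaction energy in electronic energy between the separate, relaxed molecules of the two sides at ωB97M-V/def2-TZVP//B3LYP-D3(BJ)/def2-SVP in the gas phase. The climb to the transition state is a 17.9 kcal/mol barrier in electronic energy above the separated molecules at ωB97M-V/def2-TZVP//B3LYP-D3(BJ)/def2-SVP in the gas phase. The blind forecast of 18.0 kcal/mol for the barrier in electronic energy above the separated molecules at ωB97M-V/def2-TZVP//B3LYP-D3(BJ)/def2-SVP in the gas phase came out 0.1 kcal/mol too high, which counts as a hit.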